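The reaction as drawn: `O=[C:8]([CH:4]=[N+:6]=[N-:9])[CH2:1]Cc1cccc(C(F)(F)F)c1>>[N:9]#[N:6].O=[C:8]=[CH:4][CH2:1]Cc1cccc(C(F)(F)F)c1`.

Note to self, start with the left side of the drawing. C8 is a carbonyl carbon with three neighbours: its oxygen, C4 and C1. C4 is a diazo carbon that bears one hydrogen and is bound to N6; N6 has the formal plus charge and the end nitrogen N9 the formal minus charge. C1 is a methylene group. Its other neighbour is a second methylene, and that one carries a benzene ring with a trifluoromethyl group meta to the chain. The starting molecule is an open-chain ketone with the diazo group on one side of the carbonyl and this arylethyl chain on the other.

In this one step, C4-N6 breaks and N6 and N9 leave as dinitrogen, with N6-N9 rising to a triple bond. C1-C8 breaks and C1-C4 forms, which moves C1 from the carbonyl carbon over to its neighbour C4. The organic product is a ketene: C8-C4 rises to a double bond, C8 now has just two neighbours, its oxygen and C4, and C4 bears its hydrogen and C1.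

This reaction's class has a card (the numbers of one class's reactions, counted together), which rests on 47 reactions of our own computing; each is, as drawn, a Wolff rearrangement; without exception they start from a diazoketone whose carbonyl carbon is bound to a CH2 group or a saturated CH group. All energies here are electronic, at ωB97M-V/def2-TZVP//B3LYP-D3(BJ)/def2-SVP in the gas phase, and a barrier is measured from the minimum at the reactant end of the path. The card's barriers have a median of 33.9 kcal/mol; eight of ten lie between 32.7 kcal/mol and 37.0 kcal/mol. As an estimate for a member left out, the median of the others has a mean absolute error of 1.4 kcal/mol; for 81% of the members it lies within two kcal/mol. For this reaction the estimate, the median of the other members, is 33.9 kcal/mol. Computed for this reaction itself, the barrier is 37.0 kcal/mol. Against the card's middle eight tenths this barrier lies at the span's upper edge, within 0.1 kcal/mol of that end. Estimate and calculation lie 3.1 kcal/mol apart, the estimate too low; on the mean the card errs by 1.4 kcal/mol, so this miss is the larger. At the saddle point, in eight of ten of the card's reactions C1-C4 measures between 2.21 Å and 2.28 Å; the card's estimate is 2.24 Å, the calculated length 2.20 Å; in eight of ten of the card's reactions C1-C8 measures between 1.59 Å and 1.66 Å; the card's estimate is 1.61 Å, the calculated length 1.59 Å; in eight of ten of the card's reactions C4-N6 measures between 2.09 Å and 2.22 Å; the card's estimate is 2.15 Å, the calculated length 2.22 Å.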